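Here is the step for today: `C[N+:6](=[CH2:1])[N-:3]C(=O)C(F)(F)F.O=C[CH:5]=[CH2:2]>>C[N:6]1[CH2:1][C@H:5](C=O)[CH2:2][N:3]1C(=O)C(F)(F)F`.

The first thing the forecaster thought was that the trifluoroacetyl group on N3 should draw that nitrogen's negative charge into its carbonyl. Keep that thought in mind while we read the drawing. The step drawn here, read from left to right, is a 1,3-dipolar cycloaddition of an azomethine imine to an alkene. Partner A is `[CH2:1]=[N+:6](C)[N-:3]C(=O)C(F)(F)F`, which bears C1, N3 and N6, and partner B is `[CH2:2]=[CH:5]C=O`, which bears C2 and C5.

What can you read off the structures alone? On the left, N6 carries a methyl group and the positive formal charge, and it stands between C1, a methylene end, and N3, the nitrogen with the negative formal charge. In partner B, C5 bears the formyl group and C2 is the terminal methylene carbon. Two bonds form, C1-C5 and N3-C2. C1-N6 drops to a single bond, and so does C5-C2. The product on the right holds a five-membered ring with its two nitrogens side by side, and the formyl and trifluoroacetyl groups stay where they were.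

Now put yourself where the forecaster stood, with the structures and nothing else. Which ends should do the work? The forecaster reasoned that partner A would be less rich in electrons than a simple dipole of its kind. The forecaster argued that the formyl group should make C2 the electrophilic end of partner B. N3 should stay the more nucleophilic end of partner A despite the acyl group. So the forecaster expected N3 and C2 to stand closer at the saddle point than C1 and C5. How far along the path should that point lie? Both forming bonds should still be long there, and the forecaster concluded that the transition state would be early. And the height of the pass? The forecaster reasoned that both partners would be deactivated or only moderately activated, and it guessed a barrier from that.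

Now open the calculation. What kind of path do you find? The path has a single stage. The transition state on it has the endo shape, with the formyl group s-cis to the reacting C5-C2 double bond.

Take the carbon-carbon contact. The optimised structure has a C1-C5 distance of 2.40 Å at the transition state. The forecast of 2.40 Å for C1-C5 turned out exactly right, which counts as a hit.

What about the contact to nitrogen? The same structure has an N3-C2 distance of 2.06 Å. The forecast of 2.10 Å for N3-C2 turned out 0.04 Å too long, which counts as a hit. Where do these two distances end up? The path finishes with a C1-C5 distance of 1.56 Å at the product end of the path and an N3-C2 distance of 1.48 Å.

Distances tell you only part of the story, so turn to the bonds themselves. By bond order is meant the Wiberg bond order in the IAO basis, by charge the IAO charge, at B3LYP-D3(BJ)/def2-SVP. For the two new bonds the calculation has a bond order of 0.25 for C1-C5 at the transition state and a bond order of 0.39 for N3-C2. For the two bonds drawn double on the left, the same point shows a bond order of 1.49 for C1-N6 and a bond order of 1.45 for C5-C2. How far is that along the way? C1-C5 has covered 24% of the way to its product bond order, and N3-C2 has covered 37% of the way to its product bond order. On average the two forming bonds stand at 31% of their change in bond order, with a synchronicity of 0.79 at the transition state. The blind forecast that the transition state would be early holds: the saddle point is early.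

What do the frontier orbitals of the separate partners look like? For partner A the calculation places the HOMO of partner A at -6.8 eV at B3LYP-D3(BJ)/def2-SVP and the LUMO of partner A at -2.4 eV at B3LYP-D3(BJ)/def2-SVP. For partner B it places the HOMO of partner B at -7.2 eV at B3LYP-D3(BJ)/def2-SVP and the LUMO of partner B at -2.1 eV at B3LYP-D3(BJ)/def2-SVP. Now pair them across the two molecules: the gap from the HOMO of partner A to the LUMO of partner B at B3LYP-D3(BJ)/def2-SVP, 4.7 eV, and the gap from the HOMO of partner B to the LUMO of partner A at B3LYP-D3(BJ)/def2-SVP, 4.8 eV, are about the same. And the charge at the saddle point? Partner A has given up 0.12 e of charge at the transition state, and partner B has taken up 0.12 e of charge at the transition state.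

That leaves the energy. What follows is electronic energy at ωB97M-V/def2-TZVP on geometries from B3LYP-D3(BJ)/def2-SVP in the gas phase, with each barrier counted from the separated molecules, wherever nothing else is named. From one side of the drawing to the other, the step comes to a reaction energy of -43.8 kcal/mol between the separate, relaxed molecules of the two sides, in electronic energy at ωB97M-V/def2-TZVP//B3LYP-D3(BJ)/def2-SVP in the gas phase.

How high is the pass on the way there? The climb comes out as a barrier that comes to 6.0 kcal/mol above the separated molecules, in electronic energy at ωB97M-V/def2-TZVP//B3LYP-D3(BJ)/def2-SVP in the gas phase. The blind forecast of 11.0 kcal/mol for the barrier in electronic energy above the separated molecules at ωB97M-V/def2-TZVP//B3LYP-D3(BJ)/def2-SVP in the gas phase turned out 5.0 kcal/mol too high.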